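In `CO[C@@H:3]1[C:8](=O)[CH:2]=[C:1]1c1ccc(Br)cc1>>CO/[CH:3]=[C:1](/c1ccc(Br)cc1)[CH:2]=[C:8]=O`, C8-C3 is the bond to break. C8-C2, C1-C3 and C2-C1 are the bonds to rework. As drawn, from left to right, this step is an electrocyclic ring opening of a cyclobutenone to a vinylketene. The reactant is a four-membered ring of carbons C1, C2, C3 and C8, and its four ring bonds are exactly those bonds. C8 is the ketone carbon, with its oxygen attached by a double bond and with C2 and C3 as its ring neighbours. C2 carries one hydrogen and has a double bond to C1. C1 carries the para-bromophenyl group and has a single bond to C3. C3 is the one saturated carbon of the ring: it bears a methoxy group and one hydrogen, and it is the stereocentre of the molecule. C8-C3 breaks, and it is the one bond lost outright, so the ring is gone and an open chain remains. C2-C1 drops to a single bond. C1-C3 rises to a double bond. C8-C2 rises to a double bond. C8 now has double bonds to C2 and to its oxygen: that end of the chain is the ketene. C3 is now a vinyl carbon with its methoxy group and its hydrogen, and the stereocentre is gone. The methoxy group stands on the same side of the C1-C3 double bond as C2, and the para-bromophenyl group stands on the opposite side. Every hydrogen and every substituent stays on the atom that carried it in the reactant. Both barriers are electronic energies in the gas phase, counted from the reactant at its lowest located minimum, on geometries from B3LYP-D3(BJ)/def2-SVP. This step's barrier is 36.2 kcal/mol at M06-2X/def2-TZVP and 37.3 kcal/mol at ωB97M-V/def2-TZVP: it moves by +1.1 kcal/mol. Its class, 578 steps computed alike, has a median of +0.8 kcal/mol for that change, with eight of ten from +0.4 kcal/mol to +1.2 kcal/mol: this step lies inside that span. The barrier at M06-2X/def2-TZVP with the class's median added came within 0.4 kcal/mol of the barrier at ωB97M-V/def2-TZVP in eight of ten or more of these steps: allow for as much on a next step of the class. This step's own sum, 37.0 kcal/mol, misses its barrier at ωB97M-V/def2-TZVP by 0.3 kcal/mol: within the allowance.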